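In `Cl[C:8]1=[CH:7][CH:1]=[CH:6]C1.N#C[C:4]#[CH:5]>>N#C[C:4]1=[CH:5][C@:8]2(Cl)C[C@H:6]1[CH:1]=[CH:7]2` two bonds have to be made, C8-C5 and C6-C4, and no bond breaks outright. One molecule is a five-membered ring of carbon atoms: C8, C7, C1 and C6 stand in a row, and a single methylene carbon links C6 back to C8. Chlorine sits on C8, one end of that row, and the other end, C6, bears a hydrogen. The methylene carbon is the ring neighbour of both of these atoms. The other molecule is built around a carbon-carbon triple bond, C5-C4, with a cyano group on C4 and a hydrogen on C5. The two new bonds join C8 to C5 and C6 to C4. In the same step the double bonds C8-C7 and C1-C6 each drop to a single bond, C7-C1 rises to a double bond, and the triple bond C5-C4 drops to a double bond. New in the product is a six-membered ring of C8, C5, C4, C6, C1 and C7, in which C8 bears the chlorine and C4 the cyano group, while the methylene carbon links C8 and C6 across that ring.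
36 reactions that we have computed ourselves make up a card (a summary in numbers, counted over reactions of one class) of this reaction's class: each is, as drawn, a Diels-Alder reaction with an alkyne as the dienophile; without exception they pair cyanoacetylene or dicyanoacetylene with a cyclopentadiene or a furan that bears one group, or with a 1,3-butadiene that bears one or two groups; in all they have 10 to 11 non-hydrogen atoms. Electronic energies throughout, at ωB97M-V/def2-TZVP//B3LYP-D3(BJ)/def2-SVP in the gas phase; barriers are measured from the separated molecules. The barriers on the card centre on a median of 17.5 kcal/mol and, for eight of ten, stay between 15.7 kcal/mol and 22.2 kcal/mol. How far the median of the others carries as an estimate, the members show: left out in turn and given it, they are missed by 2.0 kcal/mol on the mean; for 64% of them it lies within two kcal/mol. This reaction's own estimate, made without it, is 17.5 kcal/mol. Computed, this reaction's barrier comes to 16.1 kcal/mol. That lies inside the span of the card's middle eight tenths. The estimate came out 1.4 kcal/mol too high, a miss smaller than the card's mean error of 2.0 kcal/mol. Of the two forming bonds the card counts, in each reaction, the shorter and the longer; at the saddle point, the card has the shorter forming bond (C8-C5 here) between 1.97 Å and 2.21 Å in eight of ten reactions and estimates 2.07 Å; calculated: 2.10 Å; the card has the longer forming bond (C6-C4 here) between 2.37 Å and 2.76 Å in eight of ten reactions and estimates 2.52 Å; calculated: 2.41 Å.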